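`c1ccc([N-:1][N+:4]#[CH:9])cc1.CC[C:3]#[CH:5]`

The structures as drawn put a phenyl group on N1 and an ethyl group on C3: `c1ccc([N-:1][N+:4]#[CH:9])cc1.CC[C:3]#[CH:5]>>CC[c:3]1[cH:9][n:4][n:1](-c2ccccc2)[cH:5]1`. In the left-hand partner, N1 carries the formal negative charge and N4 the formal positive charge, and the chain ends at C9, which bears a hydrogen. In the alkyne, C5 likewise bears a hydrogen, while its neighbour C3 holds the ethyl group. Two bonds form, C9-C3 and N1-C5. The product contains a five-membered ring with two adjacent nitrogens.

The step drawn here, read from left to right, is a 1,3-dipolar cycloaddition of a nitrile imine to an alkyne.

From the structures alone, one would expect C9 to pay some cost in alignment on reaching the ethyl-bearing C3. The forecaster reasoned that nitrile imines were reactive dipoles and that their distortion cost should be modest. The forecaster judged that a plain alkyl alkyne would offer no large charge-transfer stabilization of the transition state. The phenyl group on N1 was thought to stabilize the reactant and to raise the barrier slightly. The forecaster expected a strongly negative reaction energy, since two pi bonds would give way to two sigma bonds and the high-energy dipole would be lost.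

From this point on, energies are given in electronic energy at ωB97M-V/def2-TZVP//B3LYP-D3(BJ)/def2-SVP in the gas phase and a barrier is counted from the separated molecules, unless something else is named.

For the saddle point of this ring closure, the calculation finds a 9.9 kcal/mol barrier at ωB97M-V/def2-TZVP//B3LYP-D3(BJ)/def2-SVP in the gas phase, in electronic energy, above the separated molecules. On that height, the blind forecast of 13.0 kcal/mol for the barrier in electronic energy above the separated molecules at ωB97M-V/def2-TZVP//B3LYP-D3(BJ)/def2-SVP in the gas phase turned out 3.1 kcal/mol too high.

The same saddle point can also be counted from the complex that the two partners form, and this count yields a 14.2 kcal/mol barrier at ωB97M-V/def2-TZVP//B3LYP-D3(BJ)/def2-SVP in the gas phase, in electronic energy, above the complex of the two partners. The distance between the two zeros can be stated for the level of the geometries as well: counted from the complex of the two partners the barrier in electronic energy at B3LYP-D3(BJ)/def2-SVP in the gas phase is 5.7 kcal/mol higher than counted from the separated molecules. One caution: in a basis of this size each partner borrows the other's basis functions once the two are close, which lowers the complex and the transition state by a few kcal/mol against the separated molecules (basis-set superposition).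

The second thing varied here is the level of theory, while the structures stay fixed. One set of structures, the saddle point and the minima on both sides as optimised at B3LYP-D3(BJ)/def2-SVP, gives a barrier in electronic energy above the separated molecules in the gas phase of 6.5 kcal/mol at B3LYP-D3(BJ)/def2-SVP, 10.4 kcal/mol at B3LYP/6-31G(d), 8.4 kcal/mol at B3LYP-D3(BJ)/def2-TZVP, 8.4 kcal/mol at M06-2X/6-31G(d) and 9.9 kcal/mol at ωB97M-V/def2-TZVP. Going through the set, from B3LYP-D3(BJ)/def2-SVP to B3LYP/6-31G(d)//B3LYP-D3(BJ)/def2-SVP the barrier, counted from the separated molecules, rises by 3.9 kcal/mol; both barriers are in electronic energy in the gas phase. Likewise, from B3LYP-D3(BJ)/def2-SVP to B3LYP-D3(BJ)/def2-TZVP//B3LYP-D3(BJ)/def2-SVP the barrier, counted from the separated molecules, rises by 1.9 kcal/mol; both barriers are in electronic energy in the gas phase. In the same way, from B3LYP-D3(BJ)/def2-SVP to M06-2X/6-31G(d)//B3LYP-D3(BJ)/def2-SVP the barrier, counted from the separated molecules, rises by 1.9 kcal/mol; both barriers are in electronic energy in the gas phase.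

The step ends with a reaction energy of -108.2 kcal/mol at ωB97M-V/def2-TZVP//B3LYP-D3(BJ)/def2-SVP in the gas phase, in electronic energy, between the separate, relaxed molecules of the two sides. The blind forecast of -72.0 kcal/mol for the reaction energy in electronic energy between the separate, relaxed molecules of the two sides at ωB97M-V/def2-TZVP//B3LYP-D3(BJ)/def2-SVP in the gas phase turned out 36.2 kcal/mol too high. The path spans a reaction energy of -103.9 kcal/mol at ωB97M-V/def2-TZVP//B3LYP-D3(BJ)/def2-SVP in the gas phase, in electronic energy, between the minima at the two ends of the path. The path also spans a reaction energy of -100.6 kcal/mol at B3LYP-D3(BJ)/def2-SVP in the gas phase, in electronic energy, between the minima at the two ends of the path.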